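`C[Si](C)(C)C[C:8](C)(C)[C:3](=[O:4])[N-:6][Cl:1]`

Let me start with the bonds, and I want you to keep three of them in view throughout. C8-N6 forms. C8-C3 breaks. N6-Cl1 breaks. Here is the reaction as drawn: `C[Si](C)(C)C[C:8](C)(C)[C:3](=[O:4])[N-:6][Cl:1]>>C[Si](C)(C)C[C:8](C)(C)[N:6]=[C:3]=[O:4].[Cl-:1]`. As drawn, from left to right, this step is a Hofmann rearrangement of an N-haloamide anion to an isocyanate and a halide ion.

Now read the reactant with me, atom by atom: `C[Si](C)(C)C[C:8](C)(C)[C:3](=[O:4])[N-:6][Cl:1]`. C3 carries O4, it carries N6, and it is joined to C8. N6 bears the formal negative charge and holds Cl1. C8 has no hydrogen on it: two methyl groups sit there, along with a methylene group, and that methylene leads on to a silicon with three methyl groups of its own. Count the neighbours of C8 and you find four carbons on the left of the arrow. On the right of the arrow three of those stay, and N6 takes the place of C3.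

Now look at the organic product, `C[Si](C)(C)C[C:8](C)(C)[N:6]=[C:3]=[O:4]`. You see C8 on N6, and you see C3 standing between N6 and O4, with a double bond on each side. C8 has moved from C3 to N6, and C3-N6 rises to a double bond. Cl1 leaves as the halide ion, `[Cl-:1]`. The silicon end is drawn alike on both sides.

Two conventions for all that comes next. Unless the sentence names something else, read every energy as electronic energy at B3LYP-D3(BJ)/ma-def2-SVP (with p functions on hydrogen) in a conductor-like polarizable continuum model of water and every barrier as measured from the minimum at the reactant end of the path; the geometries were optimised in that medium too. Bond orders are Wiberg bond orders in the IAO basis and charges are IAO charges.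

Put your finger on C8, N6 and Cl1, and follow their distances. The point at 2% of the stretch of the path in which the bonds change has an electronic energy at B3LYP-D3(BJ)/ma-def2-SVP (with p functions on hydrogen) in a conductor-like polarizable continuum model of water of 3.5 kcal/mol above the minimum at the reactant end of the path, with 2.40 Å for C8-N6 (bond order 0.03), 1.61 Å for C8-C3 (0.84), 1.99 Å for N6-Cl1 (0.81).

How high is the barrier that this step has to cross? For this step the calculation finds a barrier of 10.3 kcal/mol at B3LYP-D3(BJ)/ma-def2-SVP (with p functions on hydrogen) in a conductor-like polarizable continuum model of water, in electronic energy, above the minimum at the reactant end of the path. Right beside it stands a barrier of 18.9 kcal/mol at ωB97M-V/def2-TZVP//B3LYP-D3(BJ)/ma-def2-SVP (with p functions on hydrogen) in a conductor-like polarizable continuum model of water, in electronic energy, above the minimum at the reactant end of the path.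

And where does the transition state lie? The transition state comes at 28% of the stretch of the path in which the bonds change.

How far have the three bonds come at that place? At the transition state the three forming and breaking bonds stand, on average, at 38% of their change in bond order; under 40% counts as early and over 60% as late, so it is early; the per cent of the stretch measures something else, the place on the way.

Do the bonds change together or one after the other? Along the path C8-C3 changes before C8-N6, and along the path C8-N6 lags behind N6-Cl1. Along the path the bonds change in one stage.

Where along the stretch does each of the three reach the middle of its change? N6-Cl1 has made half of its change by 25% of the stretch of the path in which the bonds change, C8-C3 has made half of its change by 34% of that stretch, and C8-N6 has made half of its change by 66% of that stretch.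

Now return to C8-N6 and to the two bonds that break. The point at 97% of the stretch of the path in which the bonds change has an electronic energy at B3LYP-D3(BJ)/ma-def2-SVP (with p functions on hydrogen) in a conductor-like polarizable continuum model of water of 35.3 kcal/mol below the minimum at the reactant end of the path, with 1.56 Å for C8-N6 (bond order 0.81), 2.23 Å for C8-C3 (0.05), 3.18 Å for N6-Cl1 (0.01). The path goes on beyond the point at 97% of that stretch: the energy there is still 15.6 kcal/mol above the minimum at the product end of the path. Overall the step has a reaction energy of -50.9 kcal/mol at B3LYP-D3(BJ)/ma-def2-SVP (with p functions on hydrogen) in a conductor-like polarizable continuum model of water, in electronic energy, between the minima at the two ends of the path. This step's reaction energy is better taken from ωB97M-V/def2-TZVP, which on the same geometries gives -43.3 kcal/mol.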